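Can you walk me through this reaction, atom by atom, along its path?

Gladly, and we begin with the drawing: `CC(=O)/[CH:4]=[N+:7](/C)[O-:8].COC[C:5](C)=[CH2:2]>>COC[C@@:5]1(C)[C@H:4](C(C)=O)[N:7](C)[O:8][CH2:2]1`. As drawn, from left to right, this step is a 1,3-dipolar cycloaddition of a nitrone to an alkene.

Read the left partner atom by atom. C4 bears one hydrogen and a carbonyl group that carries a methyl group, and C4 is doubly bonded to N7. N7 carries a methyl group and O8, with a positive formal charge on N7 and a negative one on O8. In the right partner, C5 and C2 are the two carbons of the double bond. C2 is a methylene end with nothing else on it, and C5 carries a methyl group and a methoxymethyl group.

Now compare the two sides of the arrow. The product holds a ring of five atoms. Going round it, we meet C5, C4, N7, O8 and C2. Two bonds form, C4-C5 and O8-C2. C4-N7 drops to a single bond, and C5-C2 drops to a single bond. N7-O8 is drawn as a single bond on both sides, and in the product N7 and O8 are drawn neutral. C4 and C5 are drawn as stereocentres there. The transition state on this path is exo, with methyl as the reference group, and s-trans at the carbonyl group on C4.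

Before we follow the path, two conventions. Unless the sentence names something else, read every energy as electronic energy at B3LYP-D3(BJ)/def2-SVP in the gas phase and every barrier as measured from the complex of the two partners. Also, by bond order is meant the Wiberg bond order in the IAO basis.

What do C4-C5 and O8-C2 look like on the way up? Once 25% of the stretch of the path in which the bonds change lies behind, the electronic energy at B3LYP-D3(BJ)/def2-SVP in the gas phase has come to 14.6 kcal/mol above the complex of the two partners; C4-C5 measures 2.56 Å (bond order 0.12), O8-C2 measures 2.25 Å (0.16).

Where does the transition state lie? The transition state is reached at 52% of the stretch of the path in which the bonds change. Judged by how far the bond changes have come at the transition state, 43% on average (under 40% early, over 60% late), the transition state is central; the per cent of the stretch says where it lies on the way, which is another measure.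

How high is the barrier? The calculation finds a barrier that comes to 20.9 kcal/mol in electronic energy above the complex of the two partners at B3LYP-D3(BJ)/def2-SVP in the gas phase; beside it stands a barrier that comes to 24.0 kcal/mol in electronic energy above the complex of the two partners at ωB97M-V/def2-TZVP//B3LYP-D3(BJ)/def2-SVP in the gas phase. The path has a single stage.

Then what do C4-C5 and O8-C2 look like on the way down? Once 75% of the stretch of the path in which the bonds change lies behind, the electronic energy at B3LYP-D3(BJ)/def2-SVP in the gas phase has come to 12.8 kcal/mol above the complex of the two partners; C4-C5 measures 2.00 Å (bond order 0.65), O8-C2 measures 1.71 Å (0.75). The path goes on beyond the point at 75% of that stretch: the energy there is still 28.3 kcal/mol above the minimum at the product end of the path. The step has a reaction energy of -15.5 kcal/mol in electronic energy between the minima at the two ends of the path at B3LYP-D3(BJ)/def2-SVP in the gas phase.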